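I start with the drawing: `C/[N+:8]([O-:1])=[CH:7]/c1cccc(C#N)c1.FC(F)(F)[C:5]#[CH:6]>>C[N:8]1[O:1][C:5](C(F)(F)F)=[CH:6][C@@H:7]1c1cccc(C#N)c1`. C7 carries one hydrogen and an aryl ring with a cyano group in the meta position. N8 carries a methyl group and the positive charge. O1 is bonded to N8 and carries the negative charge. On the other partner, C5 carries the trifluoromethyl group and C6 carries a hydrogen. C7-C6 forms. O1-C5 forms. C7-N8 drops to a single bond. C5-C6 drops to a double bond. The product holds a five-membered ring. The step drawn here, read from left to right, is a 1,3-dipolar cycloaddition of a nitrone to an alkyne.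

Now the forecast. The forecaster mistook C7 for the nucleophilic end of the dipole, which in a nitrone is the oxygen. The forecaster reasoned that the trifluoromethyl group should make C6 the electrophilic end of the alkyne. The forecaster thought this pairing should keep the barrier down. The cyano group should raise it slightly. The forecaster argued that bending the alkyne should add some cost. The forecaster expected the step to release energy because two pi bonds would be traded for two sigma bonds and a ring would close.

Now I need a number. What follows is electronic energy at ωB97M-V/def2-TZVP on geometries from B3LYP-D3(BJ)/def2-SVP in the gas phase, with each barrier counted from the separated molecules, wherever nothing else is named. The calculation gives a barrier of 11.0 kcal/mol in electronic energy above the separated molecules at ωB97M-V/def2-TZVP//B3LYP-D3(BJ)/def2-SVP in the gas phase. The blind forecast of 13.0 kcal/mol for the barrier in electronic energy above the separated molecules at ωB97M-V/def2-TZVP//B3LYP-D3(BJ)/def2-SVP in the gas phase was 2.0 kcal/mol too high, which counts as a hit.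

I move through the kinds of energy, one at a time. Zero-point energy is the vibrational energy a molecule keeps even at absolute zero. Adding it, I reach a barrier of 11.8 kcal/mol in electronic energy with zero-point energy above the separated molecules at ωB97M-V/def2-TZVP//B3LYP-D3(BJ)/def2-SVP in the gas phase. Enthalpy gives a barrier of 11.5 kcal/mol in enthalpy above the separated molecules at ωB97M-V/def2-TZVP//B3LYP-D3(BJ)/def2-SVP in the gas phase. Free energy comes out as a barrier of 23.9 kcal/mol in free energy (harmonic, 1 atm) above the separated molecules at ωB97M-V/def2-TZVP//B3LYP-D3(BJ)/def2-SVP in the gas phase. Changing the standard state, I get a barrier of 22.0 kcal/mol in free energy (harmonic, 1 M) above the separated molecules at ωB97M-V/def2-TZVP//B3LYP-D3(BJ)/def2-SVP in the gas phase. Then the low modes get separate treatment, and I have a barrier of 25.1 kcal/mol in free energy (low modes after Grimme, 1 atm) above the separated molecules at ωB97M-V/def2-TZVP//B3LYP-D3(BJ)/def2-SVP in the gas phase. The same treatment at the other standard state leaves a barrier of 23.2 kcal/mol in free energy (low modes after Grimme, 1 M) above the separated molecules at ωB97M-V/def2-TZVP//B3LYP-D3(BJ)/def2-SVP in the gas phase.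

I keep the geometries and change the level. With the saddle point and the minima on both sides kept as optimised at B3LYP-D3(BJ)/def2-SVP, the barrier in electronic energy above the separated molecules in the gas phase comes to 7.1 kcal/mol at B3LYP-D3(BJ)/def2-SVP, 6.6 kcal/mol at B3LYP-D3(BJ)/6-31G(d), 7.9 kcal/mol at M06-2X/6-31G(d), 10.2 kcal/mol at PBE0-D3(BJ)/def2-TZVP and 11.0 kcal/mol at ωB97M-V/def2-TZVP. I compare each against the geometry's own level. Going from B3LYP-D3(BJ)/def2-SVP to B3LYP-D3(BJ)/6-31G(d)//B3LYP-D3(BJ)/def2-SVP, in electronic energy in the gas phase, moves the barrier, counted from the separated molecules, by 0.5 kcal/mol: the two values count as about the same. Next, going from B3LYP-D3(BJ)/def2-SVP to M06-2X/6-31G(d)//B3LYP-D3(BJ)/def2-SVP, in electronic energy in the gas phase, moves the barrier, counted from the separated molecules, by 0.8 kcal/mol: the two values count as about the same. Then, going from B3LYP-D3(BJ)/def2-SVP to PBE0-D3(BJ)/def2-TZVP//B3LYP-D3(BJ)/def2-SVP, in electronic energy in the gas phase, raises the barrier, counted from the separated molecules, by 3.1 kcal/mol.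

Now I go on to where the step leads. The path ends with a -46.0 kcal/mol reaction energy in electronic energy between the minima at the two ends of the path at ωB97M-V/def2-TZVP//B3LYP-D3(BJ)/def2-SVP in the gas phase. The geometry's own level has a -40.1 kcal/mol reaction energy in electronic energy between the minima at the two ends of the path at B3LYP-D3(BJ)/def2-SVP in the gas phase. I also note a -50.7 kcal/mol reaction energy in electronic energy between the separate, relaxed molecules of the two sides at ωB97M-V/def2-TZVP//B3LYP-D3(BJ)/def2-SVP in the gas phase. The blind forecast of -45.0 kcal/mol for the reaction energy in electronic energy between the separate, relaxed molecules of the two sides at ωB97M-V/def2-TZVP//B3LYP-D3(BJ)/def2-SVP in the gas phase was 5.7 kcal/mol too high.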